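Look first at the bonds on this cobalt hydride with its side-on alkene: `[CoH:3]<-1(<-[C-]#[O+])(<-[C-]#[O+])(<-[P:2](C)(C)C)<-[CH:4](=[CH2:5]1)c1c(cc(N)cc1)C(=O)N[C@@H](c1c2c(ccc1)cccc2)C>>[Co:3]([C@@H:4](c1c(cc(cc1)N)C(=O)N[C@@H](c1c2c(ccc1)cccc2)C)[CH3:5])(<-[C-]#[O+])(<-[C-]#[O+])<-[P:2](C)(C)C`.

C5-H3 forms while Co3-H3 and Co3-C5 turn into an agostic contact. The step is an insertion of an alkene into a cobalt-hydrogen bond that gives the branched alkyl. In the starting complex Co3 holds trimethylphosphine and two carbon monoxide ligands. Cobalt also carries H3 as a hydride, and the alkene sits side-on through C4 and C5. C5 is the terminal methylene, while C4 carries an aryl ring bearing an amino group and an amide arm that ends in a naphthylethyl group. OrbMol v2 (a neural network potential) supplied energies and structures; OrbMol v2 was fitted to ωB97M-V/def2-TZVPD, and a small network trained at this level on like steps corrected energies and geometries alike. The complex was taken as a singlet throughout. This is one step of the cycle, from a complex treated as formed. No other reactive group of the molecule was tried.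

The forecaster was given the drawing, the kind of step, the method and a note on the starting form, and no number. The forecaster read the start as an electron-saturated cobalt hydride and reasoned that the strongly donating phosphine pushed electron density onto H3, weakening its hold on cobalt and easing hydride delivery. It judged that the carbon monoxide ligands, as firm acceptors, kept the metal fairly electron-poor and held the alkene only moderately, leaving little cost for loosening it. It expected the alkene's turn toward H3 to lose some back-donation and to carry a meaningful part of the barrier, with the ortho amide arm adding a modest penalty. It reasoned that the aryl ring and its amino donor helped the developing charge and vacancy at C4, but it was mistaken to treat C4 as electron-deficient: the vacancy opens on cobalt, and C4 becomes a carbanion-like alkyl carbon. It expected an early, compact saddle point, with H3 still near cobalt and bridging toward C5, Co3-H3 only slightly stretched and C5-H3 still long. For the end, it weighed the new carbon-hydrogen and metal-alkyl bonds against an unsaturated metal and lost styrene-type conjugation, reasoned that an aryl side-on contact, an agostic contact or the amide oxygen partly filled the vacancy, and judged the step slightly downhill.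

The energies come first. Barriers are counted from the first minimum, in gas-phase electronic energy. The computation yields a climb of 6.8 kcal/mol to the saddle point. A single starting conformer stands behind the barrier. One arrangement of the ligands was computed. The guess for the barrier, 11.0 kcal/mol, proved 4.2 kcal/mol too high. The step ends 3.3 kcal/mol above its start. The profile also holds a return barrier of 3.5 kcal/mol. The forecast of -2.0 kcal/mol for end minus start turned out 5.3 kcal/mol too low. Zero-point energy is not part of the electronic energies, and a hydrogen moves in this step.

Now to the geometry. At the start the alkene lies across the line from Co3 to H3, so its turn is part of the climb. At the start P2 stands opposite H3 on Co3, and at the end it still stands opposite H3. C5-H3 is 1.64 Å at the top of the barrier and 1.22 Å in the final form. The guess of 1.70 Å for C5-H3 in the transition state turned out 0.06 Å too long. Co3-H3 moves from 1.46 Å in the starting form to 1.49 Å at the top of the barrier and to 1.64 Å in the final form. The guess of 1.54 Å for Co3-H3 in the transition structure ended up 0.05 Å too long. Next come the carbon framework and the phosphine. Co3-C5 moves from 2.05 Å through 2.10 Å at the top of the barrier to 2.13 Å. C4-C5 runs from 1.40 Å through 1.41 Å at the top of the barrier to 1.48 Å. Co3-C4 moves from 2.09 Å at the top of the barrier to 1.99 Å in the final form. In the starting form Co3-P2 is 2.23 Å, at the top of the barrier 2.18 Å, in the final form 2.14 Å. At the top of the barrier the angle Co3-H3-C5 comes to 84°. At the end H3 and C5 are held by Co3 in an agostic contact that is not drawn. Which carbon ends on cobalt was set by the drawing and not found by the calculation.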